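`CC[C@@:2]1(C2CC2)[CH2:9][C:6](=O)[O:3]1>>CC[C:2](C1CC1)=[CH2:9].O=[C:6]=[O:3]`

`CC[C@:2]1(c2cccc([N+](=O)[O-])c2)[CH2:9][C:6](=O)[O:3]1>>CC[C:2](c1cccc([N+](=O)[O-])c1)=[CH2:9].O=[C:6]=[O:3]`

The two reactions shown share their class: either one, taken from left to right as drawn, is a loss of carbon dioxide from a beta-lactone ([2+2] cycloreversion to an alkene).

One thing separates the two reactions: the group on C2, a cyclopropyl ring in the cyclopropyl member and a 3-nitrophenyl ring in the 3-nitrophenyl member. Left-hand side of each: one molecule, a beta-lactone with a four-membered ring. Ring atoms, going round: C2, C9, C6, O3, with a carbonyl oxygen on C6 as well. Right-hand side of each: two molecules, an alkene and carbon dioxide. The bond changes are the same in both members. C9-C6 breaks and C2-O3 breaks, and the ring is gone on the right. C9-C2 rises to a double bond, the double bond of the alkene. O3-C6 rises to a double bond. On the right, C6 is the carbon of carbon dioxide, double-bonded to O3 and to the oxygen that was its carbonyl oxygen on the left. The changed group sits directly on C2, an atom whose bonds change, on both sides: on the left on a ring carbon bonded to O3 and C9, on the right on an alkene carbon double-bonded to C9. In both members, a ring carbon of the group is the atom bonded to C2. In the 3-nitrophenyl member, the nitro group stands meta to that carbon, on no atom whose bonds change and next to none.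

The level B3LYP-D3(BJ)/def2-SVP and the gas phase are common to the four reaction energies; both reaction energies are defined alike: the difference between the separate, relaxed molecules of the two sides, with the left-hand side subtracted; a difference of 1.0 kcal/mol or less is too close to call; above that, the lower reaction energy is the more negative or less positive one; reactants and products keep the structures optimised at B3LYP-D3(BJ)/def2-SVP, where their harmonic frequencies are computed as well; free energy is meant at 298.15 K, with each molecule as an ideal gas at 1 atm; where one molecule becomes two, vibration is traded for the free motion of a further molecule, and the entropy so gained puts the reaction energy in free energy below the electronic one.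

In electronic energy the reaction energy of the cyclopropyl member is -4.7 kcal/mol and that of the 3-nitrophenyl member -8.0 kcal/mol, so that the 3-nitrophenyl member lies 3.3 kcal/mol lower.

The cyclopropyl member's reaction energy in free energy amounts to -18.8 kcal/mol, the 3-nitrophenyl member's to -21.3 kcal/mol; the 3-nitrophenyl member's reaction energy is the lower of the two, by 2.5 kcal/mol.

Subtracting the cyclopropyl member's reaction energy from the 3-nitrophenyl member's gives the energy of a formal exchange: the 3-nitrophenyl member's reaction forwards, the cyclopropyl member's backwards.

Between electronic energy and free energy the shifts in reaction energy are -14.1 kcal/mol for the cyclopropyl member, -13.3 kcal/mol for the 3-nitrophenyl member; with its sign, the difference is -3.3 kcal/mol before and -2.5 kcal/mol after the change, 0.8 kcal/mol apart.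

The count for this class covers 196 pairs built from 106 reactions: the median sizes are 13.7 kcal/mol for the shift of a reaction energy and 0.4 kcal/mol for the change of a difference; in eight pairs out of ten the change stays at 0.7 kcal/mol or less; a lower member is named in electronic energy in 140 pairs; in free energy that member stays lower in 133, gives way in none, and the call is too close in 7; the pairs counted for the class include this pair.

On a further pair from this class, no correction is applied: the difference in electronic energy is taken over in free energy, and eight times out of ten that misses by 0.7 kcal/mol or less; of the 140 ranked pairs the ranking survives in 133; a difference changes by 0.4 kcal/mol in the median, a reaction energy on its own shifts by 13.7 kcal/mol: at least twice as much; agreement between the two settings is counted; the accuracy of the harmonic treatment is a separate matter.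

Held against that rule, this pair's difference changes by 0.8 kcal/mol, outside the rule's 0.7 kcal/mol; in electronic energy as in free energy, the lower reaction energy belongs to the 3-nitrophenyl member.

How often such an estimate holds was counted on some computed cases of the class; for further cases it may hold less often.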